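`CC(N)[N:4]=[C:7]=O.[H][H]`

Four atoms make up the ring at the saddle point: N4, C7, Ha and Hb. Let us build it up from the structures on the board. `CC(N)[N:4]=[C:7]=O` has N4 doubly bonded to C7, and C7 carries a doubly bonded oxygen as well. The other molecule is `[H][H]`, two hydrogen atoms joined by one bond. In `CC(N)[NH:4][CH:7]=O`, N4 holds Hb, C7 holds Ha, and the oxygen stays on C7. We can read the changes straight off the drawings: Hb-Ha breaks, N4-Hb forms, C7-Ha forms, and N4-C7 drops to a single bond. All of this belongs to one step.

We optimise the saddle point and the minima on both sides of it at B3LYP-D3(BJ)/def2-SVP, and every other level on our board is a single point on those geometries. Two questions stand open. How high is this saddle point? And how far does that number differ from level to level?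

The level is B3LYP-D3(BJ)/def2-SVP in the gas phase and the energies are given in electronic energy, unless something else is named; a barrier is counted from the separated molecules. We begin with the level whose name keeps the basis set, and in the calculation, set against B3LYP-D3(BJ)/def2-SVP, B3LYP/def2-SVP//B3LYP-D3(BJ)/def2-SVP raises the barrier, counted from the separated molecules, by 1.8 kcal/mol, both in electronic energy in the gas phase. Next we change functional and basis set both, and here, set against B3LYP-D3(BJ)/def2-SVP, ωB97M-V/def2-TZVP//B3LYP-D3(BJ)/def2-SVP raises the barrier, counted from the separated molecules, by 1.1 kcal/mol, both in electronic energy in the gas phase.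

Now we write up the barriers themselves, with the geometry's own level heading the column, and in the calculation, on the geometries optimised at B3LYP-D3(BJ)/def2-SVP, the saddle point's and those of the minima on both sides, the barrier in electronic energy above the separated molecules in the gas phase comes to 59.1 kcal/mol at B3LYP-D3(BJ)/def2-SVP, 60.9 kcal/mol at B3LYP/def2-SVP and 60.2 kcal/mol at ωB97M-V/def2-TZVP.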